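Question: for the rearrangement `C[O:2][C:8](C)(CO)[N:1]=[C:4]=N>>[H]/N=[C:4](\[N:1]=[C:8](/C)CO)[O:2]C`, what do the structures alone lead one to forecast for the barrier and the transition state, and what does the calculation give on each point?

On seeing the structures, the forecaster thought of a methoxy group that shifts within one molecule. As drawn, O2 leaves C8 and ends on C4, with N1 lying between the two carbons. C8-O2 breaks and C4-O2 forms. In the reactant `C[O:2][C:8](C)(CO)[N:1]=[C:4]=N` N1 is doubly bonded to C4 and singly bonded to C8. In the product `[H]/N=[C:4](\[N:1]=[C:8](/C)CO)[O:2]C` that arrangement is reversed. The reacting atoms O2, C8, N1 and C4 form a ring of four atoms at the transition state.

The forecaster reasoned that loss of the methoxy group from C8 would leave a cation supported by the lone pair of the neighbouring nitrogen. It reasoned that the breaking bond should therefore give way easily. The forecaster pictured the cumulated carbon as a ready taker of the oxygen, and it thought that the terminal nitrogen could absorb the electron density. Both features were expected to make the shift cheaper than a nonpolar four-centre migration would be. The forecaster assumed that the tight ring and the bending at C4 would still cost energy, and it guessed its barrier from the balance of these effects. For the geometry, the forecaster pictured the oxygen bridging the two carbons roughly midway, and both partial bonds should then be stretched beyond ordinary single-bond length. The forecaster judged the product to be the more stable side, so the forming bond was expected to be slightly the longer of the two. The forecaster concluded that the transition state would be central.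

Now the calculation, geometry at the start. The path has a single stage, and the saddle point has a single imaginary frequency of 297i cm-1. In the reactant minimum the optimised structure has C8-O2 at 1.42 Å at the reactant end of the path. At the saddle point the same contact appears as C8-O2 at 1.78 Å at the transition state. The forecast of 1.90 Å for C8-O2 was 0.12 Å too long, which counts as a hit. The new contact to the cumulated carbon is found as C4-O2 at 1.57 Å, on its way to C4-O2 at 1.35 Å at the product end of the path. On this distance: the blind forecast of 1.95 Å for C4-O2 at the transition state was 0.38 Å too long.

How far have the bonds come at that point? A convention is needed here: by bond order is meant the Wiberg bond order in the IAO basis, by charge the IAO charge, at B3LYP-D3(BJ)/def2-SVP. By this count C4-O2 has covered 64% of the way to its product bond order at the transition state, and C8-O2 has covered 47% of the way to its product bond order. As an average, the two forming and breaking bonds have made 56% of their change in bond order on average. Regarding the position of the saddle point along the path, the blind forecast that the transition state would be central holds: the saddle point is central.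

The energies remain. Their convention: barriers are counted from the minimum at the reactant end of the path; unless something else is named they are given in electronic energy, in the gas phase, at ωB97M-V/def2-TZVP//B3LYP-D3(BJ)/def2-SVP. The step as a whole comes with a reaction energy in electronic energy between the minima at the two ends of the path at ωB97M-V/def2-TZVP//B3LYP-D3(BJ)/def2-SVP in the gas phase that comes to -5.6 kcal/mol. On the geometry's own method the climb is a barrier in electronic energy above the minimum at the reactant end of the path at B3LYP-D3(BJ)/def2-SVP in the gas phase that comes to 43.2 kcal/mol. A second functional yields a barrier in electronic energy above the minimum at the reactant end of the path at M06-2X/def2-TZVP//B3LYP-D3(BJ)/def2-SVP in the gas phase that comes to 45.7 kcal/mol. The reference value of this answer is a barrier in electronic energy above the minimum at the reactant end of the path at ωB97M-V/def2-TZVP//B3LYP-D3(BJ)/def2-SVP in the gas phase that comes to 42.0 kcal/mol. The blind forecast of 30.0 kcal/mol for the barrier in electronic energy above the minimum at the reactant end of the path at ωB97M-V/def2-TZVP//B3LYP-D3(BJ)/def2-SVP in the gas phase was 12.0 kcal/mol too low.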